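The forecaster saw the two drawn structures, the list of bonds that change, and the method and medium of the calculation. It saw no energy, no distance and no bond order. The reactant is `C=C(C#N)/C(C)=N/O`, with labels `C=[C:1]([C:4]#N)/[C:5](C)=[N:9]/O`, and the product is `C=C=C(C)N(O)C#N`, with labels `C=[C:1]=[C:5](C)[N:9](O)[C:4]#N`. In the reactant C1 carries a terminal methylene group, the cyano group through C4, and C5. C5 carries a methyl group and is doubly bonded to N9, which bears a hydroxyl group. In the product the cyano carbon C4 sits on N9, and C1 is the middle carbon of an allene. Read from the drawings, N9-C4 forms and C1-C4 breaks. C5-C1 rises to a double bond, and C5-N9 drops to a single bond. The atoms C1, C5, N9 and C4 are the reacting atoms, and at the transition state they form a ring of four atoms.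

From these structures the forecaster pictured a shift of the cyano group in which C4 would bridge C1 and N9. The forecaster reasoned that the cyano carbon could interact with both ends at once, which should ease the migration. The forecaster thought that the hydroxyl group would make N9 a weaker nucleophile than an amine nitrogen. It reasoned that the methyl group on C5 would give limited support to any positive character developing there. The forecaster argued that conjugation would be lost on going to the allene, so the product should lie above the reactant. The forecaster inferred that the transition state should therefore not come early. A four-membered cyclic shift was thought to be costly and to have a forbidden-like character, so a high barrier was expected. For the geometry the forecaster expected both partial bonds to C4 to be long and alike in length. The forecaster assumed that the nitrogen side would develop somewhat later, so the breaking bond should be the shorter of the two. The forecaster judged that the transition state would be central.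

The optimised saddle point has a single imaginary frequency of 562i cm-1, and along the path the bonds change in one stage. The geometry comes next, beginning with the bond to nitrogen. The calculation places N9-C4 measuring 1.48 Å at the transition state, against N9-C4 measuring 1.34 Å at the product end of the path. On this distance, the blind forecast of 2.05 Å for N9-C4 at the transition state came out 0.57 Å too long. The bond to carbon starts as C1-C4 measuring 1.44 Å at the reactant end of the path, and the saddle point shows C1-C4 measuring 1.88 Å at the transition state. The forecast of 1.95 Å for C1-C4 came out 0.07 Å too long, which counts as a hit.

The motion along the imaginary mode can be divided between these two bonds: of the stretching of the two forming and breaking bonds in the imaginary mode, C1-C4 makes up 87%, and of the stretching of the two forming and breaking bonds in the imaginary mode, N9-C4 makes up 13%.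

How far has the bonding changed at the saddle point? For this question, bond orders are Wiberg bond orders in the IAO basis and charges are IAO charges, at B3LYP-D3(BJ)/def2-SVP. The computed structure has N9-C4 with a bond order of 0.89 at the transition state and C1-C4 with a bond order of 0.47. The two bonds of the backbone appear as C5-C1 with a bond order of 1.42 and C5-N9 with a bond order of 1.26. Expressed as progress, N9-C4 stands at 77% of its change in bond order, while C1-C4 stands at 56% of its change in bond order. The guess that the nitrogen side would develop later, leaving the breaking bond the shorter, does not hold: N9-C4 is both further along and shorter than C1-C4. As a mean, the two forming and breaking bonds have made 66% of their change in bond order on average. As to the position of the saddle point on the path, the blind forecast that the transition state would be central does not hold: the transition state is late.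

The charges on the three atoms that exchange the cyano group can be followed in the same way. The nitrogen goes from N9 with a charge of -0.10 e at the reactant end of the path to N9 with a charge of 0.05 e at the transition state. The migrating carbon goes from C4 with a charge of 0.14 e at the reactant end of the path to C4 with a charge of 0.13 e at the transition state. The carbon that is left goes from C1 with a charge of -0.03 e at the reactant end of the path to C1 with a charge of -0.09 e at the transition state.

What remains is the energy. By convention, barriers are counted from the minimum at the reactant end of the path; unless something else is named they are given in electronic energy, in the gas phase, at M06-2X/def2-TZVP//B3LYP-D3(BJ)/def2-SVP. Between reactant and product the calculation finds a reaction energy in electronic energy between the minima at the two ends of the path at M06-2X/def2-TZVP//B3LYP-D3(BJ)/def2-SVP in the gas phase that comes to 38.5 kcal/mol. The climb to the four-membered saddle point comes out as an 81.0 kcal/mol barrier in electronic energy above the minimum at the reactant end of the path at M06-2X/def2-TZVP//B3LYP-D3(BJ)/def2-SVP in the gas phase. The blind forecast of 40.0 kcal/mol for the barrier in electronic energy above the minimum at the reactant end of the path at M06-2X/def2-TZVP//B3LYP-D3(BJ)/def2-SVP in the gas phase came out 41.0 kcal/mol too low.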